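A: People quote several barriers for one and the same saddle point, so which number is the barrier of this step?

B: Look at the bonds to be made in `[CH:6]#[N+:8][O-:7].Cc1cccc([C:1](C)=[O:5])c1>>Cc1cccc([C@@:1]2(C)[O:7][N:8]=[CH:6][O:5]2)c1`: C6-O5 forms and O7-C1 forms. No bond breaks as drawn. O5-C1, the carbonyl group of `C[C:1](=[O:5])c1cccc(C)c1`, drops to a single bond, and C6-N8, a triple bond in `[CH:6]#[N+:8][O-:7]`, is drawn double in `Cc1cccc([C@:1]2(C)[O:5][CH:6]=[N:8][O:7]2)c1`. In the product, C1, O7, N8, C6 and O5 make up a ring of five atoms. The step drawn here, read from left to right, is a 1,3-dipolar cycloaddition of a nitrile oxide to a carbonyl group.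

So what is open? In which kind of energy do we count the barrier? How high does it stand in each kind? What happens to it when the method changes on the same geometries, and what happens when the medium changes?

We need one starting point for all of this. Fix it now: what follows is electronic energy at ωB97M-V/def2-TZVP on geometries from B3LYP-D3(BJ)/def2-SVP in the gas phase, with each barrier counted from the separated molecules, wherever nothing else is named. On that footing the step has a 17.1 kcal/mol barrier at ωB97M-V/def2-TZVP//B3LYP-D3(BJ)/def2-SVP in the gas phase, in electronic energy, above the separated molecules.

Now take the kinds of energy one at a time, beginning from that bare electronic energy. The saddle point stays the same throughout, and so does the zero. Zero-point energy is the vibrational energy that a molecule keeps even in its lowest quantum state. With zero-point energy included, the step has an 18.2 kcal/mol barrier at ωB97M-V/def2-TZVP//B3LYP-D3(BJ)/def2-SVP in the gas phase, in electronic energy with zero-point energy, above the separated molecules. The same change can be followed at the method of the geometries: at B3LYP-D3(BJ)/def2-SVP in the gas phase, electronic energy with zero-point energy in place of electronic energy raises the barrier, counted from the separated molecules, by 1.1 kcal/mol.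

Next along this line, the step has a 17.4 kcal/mol barrier at ωB97M-V/def2-TZVP//B3LYP-D3(BJ)/def2-SVP in the gas phase, in enthalpy, above the separated molecules. At B3LYP-D3(BJ)/def2-SVP in the gas phase, enthalpy in place of electronic energy moves the barrier, counted from the separated molecules, by 0.3 kcal/mol: the two values count as about the same.

Then comes free energy, the kind many people mean when they say barrier. In the harmonic treatment the step has a 27.7 kcal/mol barrier at ωB97M-V/def2-TZVP//B3LYP-D3(BJ)/def2-SVP in the gas phase, in free energy (harmonic, 1 atm), above the separated molecules. At B3LYP-D3(BJ)/def2-SVP in the gas phase, free energy (harmonic, 1 atm) in place of electronic energy raises the barrier, counted from the separated molecules, by 10.6 kcal/mol. The low modes are a further choice, and treating them after Grimme gives a 29.1 kcal/mol barrier at ωB97M-V/def2-TZVP//B3LYP-D3(BJ)/def2-SVP in the gas phase, in free energy (low modes after Grimme, 1 atm), above the separated molecules.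

The standard state is the last choice on this line. The harmonic treatment then gives a 25.8 kcal/mol barrier at ωB97M-V/def2-TZVP//B3LYP-D3(BJ)/def2-SVP in the gas phase, in free energy (harmonic, 1 M), above the separated molecules. The Grimme treatment gives a 27.2 kcal/mol barrier at ωB97M-V/def2-TZVP//B3LYP-D3(BJ)/def2-SVP in the gas phase, in free energy (low modes after Grimme, 1 M), above the separated molecules.

Now go back to electronic energy, hold the geometries still and change the method. The barrier in electronic energy above the separated molecules in the gas phase, always with the saddle point and the minima on both sides as optimised at B3LYP-D3(BJ)/def2-SVP, comes to 14.2 kcal/mol at B3LYP-D3(BJ)/def2-SVP, 12.1 kcal/mol at B3LYP-D3(BJ)/6-31G(d), 14.7 kcal/mol at PBE0-D3(BJ)/def2-SVP and 17.1 kcal/mol at ωB97M-V/def2-TZVP. Two of these can be set against the method of the geometries. From B3LYP-D3(BJ)/def2-SVP to B3LYP-D3(BJ)/6-31G(d)//B3LYP-D3(BJ)/def2-SVP the barrier, counted from the separated molecules, falls by 2.1 kcal/mol; both barriers are in electronic energy in the gas phase. From B3LYP-D3(BJ)/def2-SVP to PBE0-D3(BJ)/def2-SVP//B3LYP-D3(BJ)/def2-SVP the barrier, counted from the separated molecules, moves by 0.5 kcal/mol: the two values count as about the same; both barriers are in electronic energy in the gas phase.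

Last comes the medium, with two solvents and two continuum models for each. Going from the gas phase to a conductor-like polarizable continuum model of acetonitrile at B3LYP-D3(BJ)/def2-SVP, in electronic energy, raises the barrier, counted from the separated molecules, by 2.7 kcal/mol. With the second model of that solvent, going from the gas phase to the SMD (solvation model based on density) continuum model of acetonitrile at B3LYP-D3(BJ)/def2-SVP, in electronic energy, raises the barrier, counted from the separated molecules, by 2.1 kcal/mol. The other solvent comes next: going from the gas phase to a conductor-like polarizable continuum model of toluene at B3LYP-D3(BJ)/def2-SVP, in electronic energy, raises the barrier, counted from the separated molecules, by 1.4 kcal/mol. Its second model completes the set: going from the gas phase to the SMD (solvation model based on density) continuum model of toluene at B3LYP-D3(BJ)/def2-SVP, in electronic energy, raises the barrier, counted from the separated molecules, by 1.8 kcal/mol.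

And where does the step lead? The step has a reaction energy of -21.3 kcal/mol at B3LYP-D3(BJ)/def2-SVP in the gas phase, in electronic energy, between the minima at the two ends of the path. The calculation finds a reaction energy of -30.7 kcal/mol at ωB97M-V/def2-TZVP//B3LYP-D3(BJ)/def2-SVP in the gas phase, in electronic energy, between the minima at the two ends of the path.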